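Question: which bonds change in the step `C[C:5](=[O:2])[N:9](C)[SiH3:1]>>C/[C:5]([O:2][SiH3:1])=[N:9]\C`, and what stands on each side of it?

Si1-O2 has to be made and Si1-N9 has to be broken. As drawn, from left to right, this step is a 1,3-shift of a silyl group from nitrogen to oxygen. The reactant is an acetamide: C5 bears a methyl group, a double bond to O2 and a single bond to N9, while N9 also carries a methyl group and Si1, a silicon with three hydrogens. The product is a silyl imidate: C5 bears a methyl group, a single bond to O2 and a double bond to N9. O2, a terminal oxygen in the reactant with C5 as its one neighbour, has two neighbours in the product, C5 and Si1. N9 has three neighbours in the reactant and two in the product, C5 and a methyl carbon. C5-O2 drops to a single bond, and N9-C5 rises to a double bond.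

The two levels differ in how the energy is computed, not in the structures: the geometries are those of B3LYP-D3(BJ)/def2-SVP; each reaction energy is taken between the reactant and the product, each at its lowest located minimum; electronic energies in the gas phase are used throughout. At B3LYP-D3(BJ)/def2-SVP this step's reaction energy is 5.5 kcal/mol; at ωB97M-V/def2-TZVP it is 3.8 kcal/mol: a shift of -1.7 kcal/mol. In this class, with 198 steps counted, the median shift is -1.7 kcal/mol and eight of ten fall between -2.9 kcal/mol and -1.3 kcal/mol; among those counted, this step lies inside that span. Given a further step of the class, its reaction energy at B3LYP-D3(BJ)/def2-SVP less 1.7 kcal/mol stands for the one at ωB97M-V/def2-TZVP, allowing 1.2 kcal/mol (how far that span reaches from its median); what the margin covers is the shift's spread among the counted steps, not the error of either level. Worked on this step, 5.5 kcal/mol less 1.7 kcal/mol makes 3.8 kcal/mol: the value at ωB97M-V/def2-TZVP, to the tenth.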